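Start with what you can read off the drawings. In the hydrogen member the diazo partner is `[CH2:4]=[N+:7]=[N-:8]`, whose carbon end, C4, carries two hydrogens. In the ethyl member it is `CC[CH:4]=[N+:7]=[N-:8]`, where an ethyl group stands on C4 in place of one of those hydrogens. The second partner is the same in both: `C[C:3]#[C:5]CO`, with a methyl group on C3 and a hydroxymethyl group on C5. Now look at the step for the hydrogen member: `[CH2:4]=[N+:7]=[N-:8].C[C:3]#[C:5]CO>>C[C:3]1=[C:5](CO)[N:8]=[N:7][CH2:4]1`. Two bonds form, C4-C3 and N8-C5, and the product is a ring of five atoms.

Where does the change sit, then? Directly on a reacting atom: C4 is one end of the new bond C4-C3.

From the structures alone, what would you expect of that ethyl group? The forecaster reasoned that it would push electron density onto C4 and raise the highest filled orbital of the diazo partner. That should shrink the gap to the empty orbital of the alkyne and strengthen the interaction at the transition state. The bending at C4 should also cost a little less. Against this, the forecaster expected a penalty from the ethyl group coming close to the methyl group on C3. The forecaster judged that the electronic gain would slightly outweigh that penalty. The ethyl member would then have the lower barrier by a small margin.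

Energies are given in electronic energy at ωB97M-V/def2-TZVP//B3LYP-D3(BJ)/def2-SVP in the gas phase and a barrier is counted from the separated molecules, unless something else is named. On the direction of the effect, the blind forecast that the ethyl member would have the lower barrier holds: the barrier in electronic energy above the separated molecules at ωB97M-V/def2-TZVP//B3LYP-D3(BJ)/def2-SVP in the gas phase for the hydrogen member, 17.8 kcal/mol, is higher than that for the ethyl member, 15.0 kcal/mol. The blind forecast of 1.2 kcal/mol for the gap by which the ethyl member would lie below the other, both barriers taken in electronic energy above the separated molecules at ωB97M-V/def2-TZVP//B3LYP-D3(BJ)/def2-SVP in the gas phase, came out 1.6 kcal/mol too small, which counts as a hit. In the calculation, the barrier in electronic energy above the separated molecules at ωB97M-V/def2-TZVP//B3LYP-D3(BJ)/def2-SVP in the gas phase of the ethyl member lies 2.8 kcal/mol below that of the hydrogen member.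

Now you take the two transition states side by side. By bond order is meant the Wiberg bond order in the IAO basis, by charge the IAO charge, at B3LYP-D3(BJ)/def2-SVP. The ethyl group stands on C4. The bond to ask about next is the one that C4 makes to the alkyne. What does the calculation have for it? C4-C3 at the transition state of the hydrogen member, 2.21 Å, is shorter than that bond at the transition state of the ethyl member, 2.25 Å.

And the forming bond at the far end of the diazo unit, and the remaining reacting atoms? The two members are about the same in the N8-C5 distance, the charge on N8, the charge on C3 and the charge on C5, all at the transition state.

What about C4 itself, the atom that carries the change? The charge on C4 at the transition state of the hydrogen member, -0.28 e, is more negative than that at the transition state of the ethyl member, -0.12 e.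

Where on the path do these structures stand? The transition state is early in both members.

And where does the step end? The reaction energy in electronic energy between the separate, relaxed molecules of the two sides at ωB97M-V/def2-TZVP//B3LYP-D3(BJ)/def2-SVP in the gas phase for the ethyl member, -60.2 kcal/mol, is lower than that for the hydrogen member, -57.4 kcal/mol.

For comparison, you can put the barriers from the geometry's own method beside those you have seen: the barrier in electronic energy above the separated molecules at B3LYP-D3(BJ)/def2-SVP in the gas phase for the hydrogen member, 13.6 kcal/mol, is higher than that for the ethyl member, 11.0 kcal/mol.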